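`COC[C@H:4]1[CH:7]=[CH:9][CH2:5][O:8][C:3]1=O`

C4-C3 breaks and C5-O8 breaks. C4-C7 rises to a double bond, C9-C5 rises to a double bond, O8-C3 rises to a double bond, and C7-C9 drops to a single bond. The six-membered ring of `COC[C@H]1C=CCOC1=O` comes apart into `C=C/C=C/COC` and `O=C=O`. This step has one saddle point, and its height can be quoted in several ways. How high does that saddle point lie? Does the number depend on the kind of energy? Does it depend on the point from which the count begins?

In what follows, barriers are counted from the reactant at its lowest located minimum; unless something else is named they are given in electronic energy, in the gas phase, at ωB97M-V/def2-TZVP//B3LYP-D3(BJ)/def2-SVP. For this saddle point the calculation places a barrier of 46.5 kcal/mol in electronic energy above the reactant at its lowest located minimum at ωB97M-V/def2-TZVP//B3LYP-D3(BJ)/def2-SVP in the gas phase.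

The first stop beyond the bare electronic energy is the zero-point energy. The calculation arrives at a barrier of 43.8 kcal/mol in electronic energy with zero-point energy above the reactant at its lowest located minimum at ωB97M-V/def2-TZVP//B3LYP-D3(BJ)/def2-SVP in the gas phase. Going from electronic energy to electronic energy with zero-point energy at B3LYP-D3(BJ)/def2-SVP in the gas phase lowers the barrier, counted from the reactant at its lowest located minimum, by 2.6 kcal/mol. Enthalpy comes next, with a barrier of 43.9 kcal/mol in enthalpy above the reactant at its lowest located minimum at ωB97M-V/def2-TZVP//B3LYP-D3(BJ)/def2-SVP in the gas phase. Going from electronic energy to enthalpy at B3LYP-D3(BJ)/def2-SVP in the gas phase lowers the barrier, counted from the reactant at its lowest located minimum, by 2.6 kcal/mol. The free energy then brings a barrier of 44.0 kcal/mol in free energy (harmonic, 1 atm) above the reactant at its lowest located minimum at ωB97M-V/def2-TZVP//B3LYP-D3(BJ)/def2-SVP in the gas phase. Going from electronic energy to free energy (harmonic, 1 atm) at B3LYP-D3(BJ)/def2-SVP in the gas phase lowers the barrier, counted from the reactant at its lowest located minimum, by 2.5 kcal/mol. How are the low modes treated? Their treatment after Grimme brings a barrier of 43.8 kcal/mol in free energy (low modes after Grimme, 1 atm) above the reactant at its lowest located minimum at ωB97M-V/def2-TZVP//B3LYP-D3(BJ)/def2-SVP in the gas phase. Going from electronic energy to free energy (low modes after Grimme, 1 atm) at B3LYP-D3(BJ)/def2-SVP in the gas phase lowers the barrier, counted from the reactant at its lowest located minimum, by 2.7 kcal/mol.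

The standard state of a free energy names the pressure or the concentration at which each species is taken, and for a dissolved species that is a fixed concentration. With the second standard state, the calculation reaches a barrier of 44.0 kcal/mol in free energy (harmonic, 1 M) above the reactant at its lowest located minimum at ωB97M-V/def2-TZVP//B3LYP-D3(BJ)/def2-SVP in the gas phase. The same change of standard state, applied to the low modes after Grimme, brings a barrier of 43.8 kcal/mol in free energy (low modes after Grimme, 1 M) above the reactant at its lowest located minimum at ωB97M-V/def2-TZVP//B3LYP-D3(BJ)/def2-SVP in the gas phase.

From where is the count made? Every value so far starts from the reactant at its lowest located minimum. The path also has a minimum at its reactant end, and this is a starting point of its own. Counted from there, the computed saddle point stands at a barrier of 42.3 kcal/mol in electronic energy above the minimum at the reactant end of the path at ωB97M-V/def2-TZVP//B3LYP-D3(BJ)/def2-SVP in the gas phase.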